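How does this step run, and how high is its barrier?

Start with the drawing: `CC[C:4]#[N+:1][N-:5]C.C[N:3]=[CH2:2]>>CC[C:4]1=[N:1][N:5](C)[CH2:2][N:3]1C`. Partner A is `CC[C:4]#[N+:1][N-:5]C`, which bears N1, C4 and N5, and partner B is `[CH2:2]=[N:3]C`, which bears C2 and N3. In partner A, C4 carries an ethyl group and N5 carries a methyl group, and N1 links the two. N1 is drawn with a formal plus charge and N5 with a formal minus charge, and the product shows neither charge. In partner B, N3 carries a methyl group and C2 is a methylene end.

The step drawn here, read from left to right, is a 1,3-dipolar cycloaddition of a nitrile imine to an imine.

Two bonds form: C4-N3 and N5-C2. C4-N1 is drawn triple on the left and double on the right, and N3-C2 drops to a single bond. The product is a ring of five atoms: C4, N1, N5, C2 and N3.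

That leaves some open questions. How long are the new bonds at the saddle point? How far has each one come? Which partner gives up electrons?

Take the geometry. The optimised saddle point has C4-N3 at 2.21 Å and N5-C2 at 2.33 Å at the transition state, and it carries a single imaginary frequency of 304i cm-1. The bond orders are of Wiberg's kind, in the IAO basis and the charges are IAO charges, at B3LYP-D3(BJ)/def2-SVP. Those two contacts show a C4-N3 bond order of 0.25 at the transition state and an N5-C2 bond order of 0.23. At the transition state, C4-N3 and N5-C2 are about equally far along. Where does that place the structure on the way to the product? The two forming bonds have made 22% of their change in bond order on average at the transition state, and this is an early transition state. The path has a single stage.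

Now the electrons. In the calculation, partner A has given up 0.04 e of charge at the transition state, and partner B has taken up 0.04 e of charge at the transition state. The frontier orbitals of the two molecules speak to the same question: the gap from the HOMO of partner B to the LUMO of partner A at B3LYP-D3(BJ)/def2-SVP, 6.6 eV, is larger than the gap from the HOMO of partner A to the LUMO of partner B at B3LYP-D3(BJ)/def2-SVP, 5.4 eV.

Next come the energies. The level is ωB97M-V/def2-TZVP//B3LYP-D3(BJ)/def2-SVP in the gas phase and the energies are given in electronic energy, unless something else is named; a barrier is counted from the separated molecules. How high is the climb? The calculation gives a barrier of 5.8 kcal/mol in electronic energy above the separated molecules at ωB97M-V/def2-TZVP//B3LYP-D3(BJ)/def2-SVP in the gas phase. And where does the step end? It ends with a -68.1 kcal/mol reaction energy in electronic energy between the separate, relaxed molecules of the two sides at ωB97M-V/def2-TZVP//B3LYP-D3(BJ)/def2-SVP in the gas phase.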